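Which bonds have to be made and broken, and between which labelled atoms, in `COC(=O)[C:4]1=[C:1](C=O)[CH2:2][C:3](=[O:6])[CH2:8]1>>COC(=O)[C:4]([C:1](C=O)=[CH2:2])=[CH2:8].[C-:3]#[O+:6]`?

C2-C3 and C8-C3 are the two bonds to break, and no bond has to be made between atoms that stand apart in the reactant. As drawn, from left to right, this step is a cheletropic loss of carbon monoxide from a cyclic ketone to a diene.

The reactant is a five-membered ring of C4, C1, C2, C3 and C8, with a double bond between C1 and C4 and a ketone at C3, whose oxygen is O6. C3 carries no hydrogen and stands between the two methylene carbons C2 and C8. C1 bears a formyl group, and C4 bears a methyl ester group. The product side holds two molecules. One is an open chain of four carbons in the sequence C2, C1, C4, C8. In it, C2-C1 rises to a double bond, C4-C8 rises to a double bond, and C1-C4 drops to a single bond. C2 and C8 are its two methylene ends, and the formyl and ester groups stand on its two inner carbons. The other molecule is carbon monoxide, made up of C3 and O6 alone, with a formal negative charge on C3 and a formal positive charge on O6. C3-O6 is drawn as a double bond in the ketone and as a triple bond in carbon monoxide.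

Each reaction energy is taken between the separate, relaxed molecules of the two sides; electronic energies in the gas phase are used throughout; only the level of the energy changes: the geometries are those of B3LYP-D3(BJ)/def2-SVP. This step's reaction energy is 30.0 kcal/mol at B3LYP/def2-SVP and 32.7 kcal/mol at B3LYP-D3(BJ)/def2-SVP: the reaction energy shifts by +2.7 kcal/mol. For this class (454 counted steps), the median shift is +3.7 kcal/mol and eight of ten fall between +2.7 kcal/mol and +4.2 kcal/mol; among those counted, this step lies at the lower end of that span. Given a further step of the class, add 3.7 kcal/mol to its reaction energy at B3LYP/def2-SVP to estimate the one at B3LYP-D3(BJ)/def2-SVP; the margin is 1.0 kcal/mol (how far the span above reaches from its median); the margin is on the shift between the two levels alone, not on how accurate either level is. For this step the rule yields 30.0 kcal/mol plus 3.7 kcal/mol, that is 33.7 kcal/mol; the value computed at B3LYP-D3(BJ)/def2-SVP is 32.7 kcal/mol, 1.0 kcal/mol away, inside the margin. For steps of this kind the more reliable ωB97M-V/def2-TZVP puts the reaction energy about 5 kcal/mol lower than B3LYP-D3(BJ)/def2-SVP does, which would make it about +28 kcal/mol for this step.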